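Look at what the drawing gives you before any number enters. Start with the two partners, `CO[c:8]1[cH:3][cH:4]o[cH:2]1` and `C1CC([CH:5]=[O:6])C1`. The first is a furan with a methoxy group on C8. C8 is bonded to C2 and to C3, and C3 is bonded to C4, while C2 and C4 each carry one hydrogen and the ring oxygen. The methoxy group therefore stands right next to C2, and C4 has no substituent beside its hydrogen. The second partner is an aldehyde: C5 is double-bonded to O6 and carries a hydrogen and the cyclobutyl group.

Which bonds have to change? C2 and C4 are the two ends of the diene, and C5 and O6 are the two ends of the carbonyl, so each end of one must meet an end of the other. You can pair them in two ways. In the meta paths C2-C5 and C4-O6 form, as in `CO[c:8]1[cH:3][cH:4]o[cH:2]1.C1CC([CH:5]=[O:6])C1>>CO[C:8]1=[CH:3][C@H:4]2O[C@@H:2]1[C@@H:5](C1CCC1)[O:6]2`. In the para paths C4-C5 and C2-O6 form, as in `CO[c:8]1[cH:3][cH:4]o[cH:2]1.C1CC([CH:5]=[O:6])C1>>CO[C:8]1=[CH:3][C@@H:4]2O[C@H:2]1[O:6][C@@H:5]2C1CCC1`. In both pairings C8-C3 rises to a double bond and C5-O6 drops to a single bond. The reacting atoms form a ring of six atoms at the transition state, and each pairing comes as an endo and an exo form, named by the cyclobutyl group. That makes four paths: endo meta, exo meta, endo para and exo para.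

What would you guess from the drawing alone? The forecaster reasoned that the methoxy group on C8 would push electron density mainly onto the neighbouring C2. It thought that C5 would be the electrophilic end of the carbonyl. The forecaster reasoned that a meta path would form C2-C5 first and leave positive character ending on C8, where the methoxy group could stabilise it directly. The forecaster thought that a para path would form C4-C5 first and spread the charge over C3, C8 and C2. It reasoned that the methoxy group on the central atom would help far less there. The forecaster expected that both meta paths would lie below both para paths. The forecaster reasoned that the cyclobutyl group had no conjugating orbitals to reward the endo form. It expected that exo would lie below endo in each pair, with the regiochemistry as the larger effect.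

Here the level is ωB97M-V/def2-TZVP//B3LYP-D3(BJ)/def2-SVP in the gas phase, energies are told in electronic energy and a barrier is measured from the separated molecules, save where something else is named. The blind forecast that the barriers would rise in the order the exo meta path, the endo meta path, the exo para path and the endo para path holds as far as the calculation tells them apart: in rising order of the barrier in electronic energy above the separated molecules at ωB97M-V/def2-TZVP//B3LYP-D3(BJ)/def2-SVP in the gas phase: the endo meta path, 18.8 kcal/mol, and the exo meta path, 19.2 kcal/mol, about the same; the endo para path, 24.4 kcal/mol, and the exo para path, 24.7 kcal/mol, about the same.

How wide is the spread? The series has a range of 5.9 kcal/mol between the lowest and the highest value of the barrier in electronic energy above the separated molecules at ωB97M-V/def2-TZVP//B3LYP-D3(BJ)/def2-SVP in the gas phase in the series. Look at the meta pair: the barrier in electronic energy above the separated molecules at ωB97M-V/def2-TZVP//B3LYP-D3(BJ)/def2-SVP in the gas phase of the exo meta path and that of the endo meta path lie 0.4 kcal/mol apart, which counts as about the same. The endo meta path and the exo meta path lie too close to name a winner. Now cross the fork: the barrier in electronic energy above the separated molecules at ωB97M-V/def2-TZVP//B3LYP-D3(BJ)/def2-SVP in the gas phase of the endo para path lies 5.6 kcal/mol above that of the endo meta path. Keeping that reference, the barrier in electronic energy above the separated molecules at ωB97M-V/def2-TZVP//B3LYP-D3(BJ)/def2-SVP in the gas phase of the exo para path lies 5.9 kcal/mol above that of the endo meta path.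

What do the four transition states look like? You need one convention for that: bond orders are Wiberg bond orders in the IAO basis, at B3LYP-D3(BJ)/def2-SVP. Begin with the endo meta path, which shows lengths of 1.85 Å for C2-C5 and 2.05 Å for C4-O6 at the transition state of the endo meta path. The two forming bonds have made 51% of their change in bond order on average, and the saddle point has a synchronicity of 0.74 at the transition state of the endo meta path. C2-C5 is further along than C4-O6 at the transition state of the endo meta path.

The exo meta path comes next, with lengths of 1.84 Å for C2-C5 and 2.08 Å for C4-O6 at the transition state of the exo meta path. The two forming bonds have made 51% of their change in bond order on average, and the saddle point has a synchronicity of 0.72 at the transition state of the exo meta path. At the transition state of the exo meta path, C4-O6 is less advanced than C2-C5.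

Now to the other pairing. The endo para path shows lengths of 1.86 Å for C4-C5 and 2.02 Å for C2-O6 at the transition state of the endo para path. The two forming bonds have made 52% of their change in bond order on average, and the saddle point has a synchronicity of 0.78 at the transition state of the endo para path. At the transition state of the endo para path, C4-C5 is further along than C2-O6.

The exo para path has lengths of 1.86 Å for C4-C5 and 2.02 Å for C2-O6 at the transition state of the exo para path. The two forming bonds have made 52% of their change in bond order on average, and the saddle point has a synchronicity of 0.77 at the transition state of the exo para path. C4-C5 is further along than C2-O6 at the transition state of the exo para path.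

Where does each saddle point stand along its path? The transition state is central in all four paths.

And where do the paths end up? The endo meta path leads to `COC1=C[C@@H]2O[C@H](C3CCC3)[C@H]1O2`, and the endo para path leads to `COC1=C[C@@H]2O[C@H]1O[C@@H]2C1CCC1`. For all four products, in rising order of the reaction energy in electronic energy between the separate, relaxed molecules of the two sides at ωB97M-V/def2-TZVP//B3LYP-D3(BJ)/def2-SVP in the gas phase: the endo meta path, -5.1 kcal/mol, and the exo meta path, -5.0 kcal/mol, and the exo para path, -4.4 kcal/mol, and the endo para path, -4.3 kcal/mol, about the same.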